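What happens, bond by bond, when this formate ester comes apart, and how high is the climb on the way?

Let us start from the drawing: `C[Si](C)(C)O[CH2:8][CH2:4][O:7][CH:9]=[O:5]>>C[Si](C)(C)O[CH:8]=[CH2:4].[O:7]=[CH:9][OH:5]`. C8 carries a trimethylsilyloxy group and H8, and it is joined to the methylene carbon C4. C4 carries O7, the single-bonded oxygen of the formate group. O7 is joined to C9, and C9 has its double bond to O5. Now compare the two sides. H8-O5 forms, while H8-C8 and C4-O7 break. C8-C4 rises to a double bond, O7-C9 rises to a double bond, and C9-O5 drops to a single bond. At the transition state the atoms O5, C9, O7, C4, C8 and H8 form a ring of six atoms. As drawn, from left to right, this step is an ester pyrolysis (syn elimination of an acid from a carboxylic or carbonic ester).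

What could one work out from the structures alone? The forecaster reasoned that the transition state would have to break C4-O7 and H8-C8 at once. It expected only partial compensation from the forming H8-O5 and the developing double bond. It reasoned that the barrier should reflect this balance. The forecaster expected C4-O7 to lengthen ahead of the hydrogen shift, and it thought the transfer of H8 would catch up near the saddle point. It pictured a central transition state. It also pictured the whole motion as a single stage with no intermediate.

Now let us walk along the path, and for that we need a convention: barriers are counted from the minimum at the reactant end of the path; unless something else is named they are given in electronic energy, in the gas phase, at B3LYP-D3(BJ)/def2-SVP. The bond orders are of Wiberg's kind, in the IAO basis. Look at H8, sitting between C8 and O5, and at C4-O7: at 51% of the stretch of the path in which the bonds change the electronic energy at B3LYP-D3(BJ)/def2-SVP in the gas phase is 47.7 kcal/mol above the minimum at the reactant end of the path, with H8-O5 at 1.56 Å (bond order 0.14), H8-C8 at 1.13 Å (0.71), C4-O7 at 1.97 Å (0.57).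

Where does the transition state lie? The transition state lies at 64% of the stretch of the path in which the bonds change. The blind forecast that the transition state would be central holds: the three forming and breaking bonds have made 51% of their change in bond order at the transition state, on average: by that measure (under 40% early, over 60% late) it is central; where it lies on the way, in per cent of the stretch, is another measure.

The climb to the saddle point comes out as a barrier of 57.0 kcal/mol in electronic energy above the minimum at the reactant end of the path at ωB97M-V/def2-TZVP//B3LYP-D3(BJ)/def2-SVP in the gas phase. On the path itself the calculation finds a barrier of 52.1 kcal/mol in electronic energy above the minimum at the reactant end of the path at B3LYP-D3(BJ)/def2-SVP in the gas phase. The blind forecast of 46.0 kcal/mol for the barrier in electronic energy above the minimum at the reactant end of the path at B3LYP-D3(BJ)/def2-SVP in the gas phase came out 6.1 kcal/mol too low.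

Do the three bonds change together or one after the other? C4-O7 is half changed at 59% of the stretch of the path in which the bonds change, H8-C8 is half changed at 65% of that stretch, and H8-O5 is half changed at 67% of that stretch. The blind forecast that C4-O7 would change before H8-O5 along the path has the numbers leaning its way: they put C4-O7 ahead, though not by enough on every measure for a firm call. As for the shape of the whole path, the forecast that the path would run in one stage holds: the path runs in one stage.

Now take H8 and C4-O7 once more: at 95% of the stretch of the path in which the bonds change the electronic energy at B3LYP-D3(BJ)/def2-SVP in the gas phase is 31.8 kcal/mol above the minimum at the reactant end of the path, with H8-O5 at 0.99 Å (bond order 0.74), H8-C8 at 1.76 Å (0.08), C4-O7 at 2.17 Å (0.07). The point at 95% of that stretch is not the path's end: its energy stands 25.1 kcal/mol above the minimum at the product end of the path. The calculation gives a 6.7 kcal/mol reaction energy in electronic energy between the minima at the two ends of the path at B3LYP-D3(BJ)/def2-SVP in the gas phase.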